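Two groups stand next to the reacting atoms in `CCOC(=O)[C:2]1=[CH:6][C@H:8]2[C:11](=O)[O:5][C@@H:10]1[C:7](C(F)(F)F)=[CH:1]2>>O=[C:11]=[O:5].CCOC(=O)[c:2]1[cH:10][c:7](C(F)(F)F)[cH:1][cH:8][cH:6]1`: an ethyl ester on C2 and a trifluoromethyl group on C7. The step drawn here, read from left to right, is a retro-Diels-Alder loss of carbon dioxide from the bicyclic adduct of a 2-pyrone and an alkyne. C10 carries one hydrogen and is bonded to O5, C2 and C7. C8, at the other end of the bicyclic frame, also carries one hydrogen and is bonded to C11, C6 and C1. Three two-atom bridges join these two bridgehead carbons: the alkene of C2 and C6, with the ester on C2; the alkene of C7 and C1, with the trifluoromethyl group on C7; and the lactone unit of O5 and C11. C11 is a carbonyl carbon, double-bonded to its own oxygen and single-bonded to O5. Two bonds break: C8-C11 and C10-O5. C11, its carbonyl oxygen and O5 make up the small product, carbon dioxide, `O=[C:11]=[O:5]`, in which O5-C11 rises to a double bond. The other six ring carbons form the benzene ring of `CCOC(=O)[c:2]1[cH:6][cH:8][cH:1][c:7](C(F)(F)F)[cH:10]1`, an ethyl benzoate with the trifluoromethyl group meta to the ester and C10 between them. In that ring C8-C1, C8-C6, C7-C10 and C10-C2, each drawn single in the reactant, gain double-bond character, while C1-C7 and C6-C2, drawn double in the reactant, become ring bonds of the benzene. Every barrier here is an electronic energy at B3LYP-D3(BJ)/def2-SVP; as its zero a barrier has the reactant at its lowest located minimum; nothing was optimised in a solvent model: the gas-phase geometries are kept, and the energy in such a model is computed on them as they are. This step's barrier is 14.8 kcal/mol in the gas phase and 15.0 kcal/mol in a conductor-like polarizable continuum model of acetonitrile, a shift of +0.2 kcal/mol with the change of medium. Taking the 367 counted steps of the class together, the shifts centre on a median of -1.0 kcal/mol, with eight of ten inside -1.8 kcal/mol to -0.2 kcal/mol; this step, itself counted, lies above that span. For a further step that belongs to this class, the barrier in the conductor-like model of acetonitrile is estimated as the one in the gas phase less 1.0 kcal/mol, in most cases within 0.8 kcal/mol, the farthest that the span runs from its median; such a margin leaves the continuum model's own error aside; more than half of the median shift is margin here (0.8 kcal/mol of 1.0 kcal/mol): the direction carries to a further step, the size much less so. With this step's own numbers the rule reads 14.8 kcal/mol less 1.0 kcal/mol, or 13.8 kcal/mol; computed in the conductor-like model of acetonitrile, the barrier is 15.0 kcal/mol, a distance of 1.2 kcal/mol, outside the margin; had nothing been taken off, only 0.2 kcal/mol would lie between the two: this step is served better without the rule.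

How often such an estimate holds was counted on some computed cases of the class; for further cases it may hold less often.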